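Which nitrogen of the azide `CN=[N+]=[N-]` ends up on the substituted carbon of the alkene `C=C(C)C1CC1`? The labelled forms set out the atoms: `C[N:1]=[N+:3]=[N-:5]` and `C[C:4](C1CC1)=[CH2:7]`. In the azide, three nitrogens stand in a row. N1 carries the methyl group, N3 in the middle bears the formal positive charge, and N5 at the end bears the formal negative charge. In the alkene, C4 carries a methyl group and a cyclopropyl ring, while C7 is a methylene end with two hydrogens. The azide offers two ends, N1 and N5, and the alkene offers two carbons, C4 and C7. Two pairings are possible, and each closes a ring of three nitrogens and two carbons.

One pairing is drawn as `C[N:1]=[N+:3]=[N-:5].C[C:4](C1CC1)=[CH2:7]>>C[N:1]1[N:3]=[N:5][C@:4](C)(C2CC2)[CH2:7]1`. Here N1-C7 and N5-C4 are the new bonds, and the product `C[N:1]1[CH2:7][C@@:4](C)(C2CC2)[N:5]=[N:3]1` has C4 joined to the terminal nitrogen: this is the substituted carbon at terminal nitrogen path. The rival pairing is drawn as `C[N:1]=[N+:3]=[N-:5].C[C:4](C1CC1)=[CH2:7]>>C[N:1]1[N:3]=[N:5][CH2:7][C@@:4]1(C)C1CC1`. Here N1-C4 and N5-C7 are the new bonds, and the product `C[N:1]1[N:3]=[N:5][CH2:7][C@@:4]1(C)C1CC1` has C4 joined to the nitrogen that carries the methyl group: this is the substituted carbon at substituted nitrogen path. Along either path the double bond between C4 and C7 drops to a single bond, and N1-N3 drops to a single bond as well. In either product C4 ends up bonded to four different groups: its methyl group, its cyclopropyl ring, C7 and one nitrogen. What separates the paths, then, is which end of the azide meets which carbon.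

Bond orders serve to measure the progress of the new bonds, and the bond orders are of Wiberg's kind, in the IAO basis, at B3LYP-D3(BJ)/def2-SVP. Three questions stand open. How far has each new bond come at its transition state, how high is each barrier, and how do the two products compare in energy?

At the transition state of either path the reacting atoms form a ring of five atoms. Begin with the substituted carbon at terminal nitrogen path. Which of its two new bonds is the shorter at the saddle point? N1-C7 at the transition state of the substituted carbon at terminal nitrogen path, 2.14 Å, is shorter than N5-C4, 2.18 Å. How far has each come in bond order? N1-C7 has made 34% of its change in bond order at the transition state of the substituted carbon at terminal nitrogen path, and N5-C4 has made 34% of its change in bond order.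

Now the substituted carbon at substituted nitrogen path, with the same two questions. N5-C7 at the transition state of the substituted carbon at substituted nitrogen path, 2.12 Å, is shorter than N1-C4, 2.21 Å. For the bond orders, N1-C4 has made 30% of its change in bond order at the transition state of the substituted carbon at substituted nitrogen path, and N5-C7 has made 38% of its change in bond order.

With the two saddle points described, the energies come next. Unless something else is named, barriers are counted from the separated molecules and given in electronic energy, in the gas phase, at ωB97M-V/def2-TZVP//B3LYP-D3(BJ)/def2-SVP. How high is each barrier? Going from the substituted carbon at substituted nitrogen path to the substituted carbon at terminal nitrogen path raises the barrier in electronic energy above the separated molecules at ωB97M-V/def2-TZVP//B3LYP-D3(BJ)/def2-SVP in the gas phase by 1.5 kcal/mol, from 19.9 kcal/mol to 21.4 kcal/mol. The substituted carbon at substituted nitrogen path is favoured over the substituted carbon at terminal nitrogen path, of the paths computed.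

Where along its path does each transition state stand? The transition state is early in both paths. And how do the two five-membered products compare in energy? The calculation sets them side by side: the reaction energy in electronic energy between the separate, relaxed molecules of the two sides at ωB97M-V/def2-TZVP//B3LYP-D3(BJ)/def2-SVP in the gas phase on the substituted carbon at terminal nitrogen path, -33.2 kcal/mol, is lower than that on the substituted carbon at substituted nitrogen path, -31.2 kcal/mol. One further pair of barriers comes from the level used for the geometries: the barrier in electronic energy above the separated molecules at B3LYP-D3(BJ)/def2-SVP in the gas phase on the substituted carbon at terminal nitrogen path, 15.4 kcal/mol, is higher than that on the substituted carbon at substituted nitrogen path, 13.7 kcal/mol.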